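How does this open chain of four carbons with its two double bonds close to a four-membered ring, and how high is the climb?

Let us start at the reactant end of the path and write the reaction out with its reacting atoms labelled: `C[C:8](=[C:6](N)N)/[C:4](C)=[C:9](/C)N>>C[C:8]1=[C:4](C)[C:9](C)(N)[C:6]1(N)N`. Take the left side atom by atom. The chain that matters runs C6, C8, C4, C9. C6 stands at one end and carries two amino groups. C8 carries a methyl group and is doubly bonded to C6. C4 carries a methyl group as well, is joined to C8 by a single bond and is doubly bonded to C9. C9, at the other end, carries a methyl group and an amino group. So the reactant has two carbon-carbon double bonds with one single bond between them, and each of the four chain carbons bears a substituent.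

Now the right side. C6 and C9 are joined there, so a ring of four carbons closes: C6, C8, C4, C9. C6 keeps its two amino groups, C9 keeps its methyl group and its amino group, and each of these two carbons now has four single bonds. The one double bond of the ring lies between C8 and C4. Setting the two sides against each other gives the list of changes. C6-C9 forms, a new bond. C6-C8 drops to a single bond. C8-C4 rises to a double bond. C4-C9 drops to a single bond. By bond order is meant the Wiberg bond order in the IAO basis. Of these four bonds, C6-C9 is the one to watch along the way.

Several things are open. Where on the path does the transition state lie? How high does it stand? How many stages does the path have? The level is B3LYP-D3(BJ)/def2-SVP in the gas phase and the energies are given in electronic energy, unless something else is named; a barrier is counted from the minimum at the reactant end of the path.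

The place to look is the gap between the chain ends, C6 and C9, where the new bond has to appear. 1% into the stretch of the path in which the bonds change, the electronic energy at B3LYP-D3(BJ)/def2-SVP in the gas phase stands at 29.6 kcal/mol above the minimum at the reactant end of the path; C6-C9 is 2.74 Å long (bond order 0.07). Stay with the same two atoms and move further along the path. 49% into that stretch the energy stands at 44.9 kcal/mol; C6-C9 is 2.44 Å long (bond order 0.23). At 49% of that stretch the path is not yet at its end: the energy there lies 26.7 kcal/mol above the minimum at the product end of the path. The step has a reaction energy in electronic energy between the minima at the two ends of the path at B3LYP-D3(BJ)/def2-SVP in the gas phase that comes to 18.2 kcal/mol.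

Where, then, does the transition state lie? The transition state lies at 59% of the stretch of the path in which the bonds change. The reacting atoms form a ring of four atoms there. How high does it stand? The calculation finds a barrier of 46.2 kcal/mol in electronic energy above the minimum at the reactant end of the path at B3LYP-D3(BJ)/def2-SVP in the gas phase. Beside it stands a barrier of 49.3 kcal/mol in electronic energy above the minimum at the reactant end of the path at ωB97M-V/def2-TZVP//B3LYP-D3(BJ)/def2-SVP in the gas phase.

Where does the new bond C6-C9 stand in all this? C6-C9 is half changed at 65% of the stretch of the path in which the bonds change. And the position of the transition state? Judged by how far the bond changes have come, the transition state is early. How many stages are there? The path has a single stage.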